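Bonds to account for in `CC(=O)N(C)[C:6]1=[CH:9][CH:2]=[CH:5][C@:8]1(C)[CH:4]=O>>CC(=O)N(C)[C@@:6]1([CH:4]=O)[CH:9]=[CH:2][CH:5]=[C:8]1C`: C4-C6 forms and C4-C8 breaks. Notes to self, reading the two structures atom by atom. The reactant is `CC(=O)N(C)C1=CC=C[C@]1(C)C=O` and the product is `CC(=O)N(C)[C@@]1(C=O)C=CC=C1C`, and each holds a five-membered carbon ring. As drawn, from left to right, this step is a [1,5]-sigmatropic shift of an acyl group around a cyclopentadiene ring.

Start with the reactant. Its ring runs C6, C9, C2, C5, C8 and back to C6, with C6-C9 and C2-C5 drawn as the double bonds. C8 is the saturated ring carbon, and it has four carbon neighbours: C6, C5, a methyl group and C4. C4 is the carbon of an aldehyde group, so it carries one hydrogen and a doubly bonded oxygen. C6 carries an amide nitrogen, and that nitrogen bears a methyl group and an acetyl group. C9, C2 and C5 each carry one hydrogen.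

Now the product. C6 is the saturated ring carbon here, bonded to the amide nitrogen, to C4, to C8 and to C9. C8 has become an alkene carbon that still holds its methyl group.

What the step does, then: the aldehyde group moves as a unit from C8 to C6, and C6 and C8 are direct neighbours in the ring, drawn singly bonded on both sides of the arrow. The aldehyde carbon C4 keeps its hydrogen and its oxygen throughout. C4-C8 breaks and C4-C6 forms, as noted at the top. The ring double bonds shift in the same step. C8-C5 rises to a double bond, and so does C9-C2. C6-C9 drops to a single bond, and so does C2-C5. The ring has two double bonds on each side of the arrow, in new positions. The amide group stays on C6, and the methyl group stays on C8. The drawn stereocentre is C8 in the reactant and C6 in the product.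

So the atom that receives the aldehyde group bears the amide nitrogen, and the atom that gives it up bears the methyl group. At B3LYP-D3(BJ)/def2-SVP in the gas phase: electronic energies, counted from the minimum at the reactant end of the path; a bond's progress is the share made of its change in Wiberg bond order between the path's two ends. 13.8 kcal/mol is the barrier, +2.4 kcal/mol the reaction energy. The saddle point has C4-C6 at 1.89 Å (bond order 0.42) and C4-C8 at 1.91 Å (bond order 0.41). The 97 steps of its class, computed alike, have a median of 50% for how far the two forming and breaking bonds have come at the saddle point, and eight of ten lie between 48% and 52%; here it is 51% on the mean: this step lies at the upper edge of that span, within a point of its end. Cut in two at their median reaction energy, -1.7 kcal/mol, these steps stand so: the half with the lower reaction energies has its saddle points at a median of 49%, the other half at 50%: within a point of each other: in this class the two halves do not part; this step is of the half with the higher reaction energies. Three classes computed alike, in the order of their median reaction energies, each with that median and with the median of how far the bonds have come at its saddle points: 85 steps of the kind a hydride shift from boron to carbon in the Lewis adduct of a borane and a carbonyl compound: -37.5 kcal/mol, 10%; 162 steps of the kind a [3,3]-sigmatropic rearrangement of an allylic cyanate or thiocyanate to an isocyanate or isothiocyanate: -29.8 kcal/mol, 38%; this step's own class, 97 steps: -1.7 kcal/mol, 50%. Eight of ten or more of the steps of this step's class keep within 2 points of its median; allow for as much on a next step of the class.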